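The first thought on seeing `Cc1ccc([C:6]([CH2:8][CH2:3][CH:1]=[CH2:4])=[CH2:5])cc1>>Cc1ccc([C:6](=[CH2:8])[CH2:5][CH2:4][CH:1]=[CH2:3])cc1` goes to the chain of carbons that the labels mark. It runs from C4 through C1, C3, C8 and C6 to C5, with a double bond at each end. Across the arrow C4-C5 forms and C3-C8 breaks. C1-C3 and C8-C6 rise to double bonds, while C4-C1 and C6-C5 drop to single bonds. The six carbons thus stand in one cyclic array, closed at one side by the new bond and opened at the other by the old one.

The step drawn here, read from left to right, is a Cope rearrangement.

The molecules on the two sides of this step are the same, though atoms have changed places: the step is degenerate.

The forecaster reasoned that a degenerate step must place its transition state at the symmetric midpoint of the path. It concluded that the position would be central by symmetry. The forecaster expected the breaking and the forming bond to have equal lengths for the same reason.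

The substituents come next. An aryl group stands on C6, the central carbon of one three-carbon unit, and a methyl group stands para to it on the ring. The forecaster argued that a radical-stabilising group on that carbon would favour more diyl character at the transition state. It reasoned that partial radical character on C6 would spread into the ring, and that the barrier would lie below that of the bare hexadiene. The para methyl group should add a little further stabilisation.

The step runs through a boat: at the saddle point the six atoms of the ring lie roughly as in the boat form of cyclohexane, not as in its chair form. The forecaster argued that a boat would force the two allyl halves to eclipse. It reasoned that C6 and C1 would come closer with unfavourable overlap, and that this would cost energy above the chair. The forecaster assumed that the aryl group would trim the barrier of the bare hexadiene boat. It inferred its own barrier from that trimmed value. The forecaster thought that boat transition states would be somewhat looser than chair ones. It reasoned that the aryl group would tighten the partial bonds even so, and that the two would be identical by symmetry.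

The setting, unless another is named: electronic energy, ωB97M-V/def2-TZVP//B3LYP-D3(BJ)/def2-SVP, the gas phase, with a barrier measured from the reactant at its lowest located minimum. For the two ends of this step the calculation gives a 0.0 kcal/mol reaction energy between the reactant and the product, each at its lowest located minimum, in electronic energy at ωB97M-V/def2-TZVP//B3LYP-D3(BJ)/def2-SVP in the gas phase. Next is the height of the saddle point. The barrier in electronic energy above the reactant at its lowest located minimum in the gas phase, always with the saddle point and the minima on both sides as optimised at B3LYP-D3(BJ)/def2-SVP, comes to 38.2 kcal/mol at B3LYP-D3(BJ)/def2-SVP, 40.6 kcal/mol at B3LYP/6-31G(d), 37.9 kcal/mol at B3LYP-D3(BJ)/6-31G(d), 37.5 kcal/mol at B3LYP-D3(BJ)/def2-TZVP and 44.6 kcal/mol at ωB97M-V/def2-TZVP. The blind forecast of 37.5 kcal/mol for the barrier in electronic energy above the reactant at its lowest located minimum at ωB97M-V/def2-TZVP//B3LYP-D3(BJ)/def2-SVP in the gas phase was 7.1 kcal/mol too low.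

The geometry of the saddle point answers the question of the two partial bonds. The new bond stands at C4-C5 measuring 1.54 Å at the product end of the path, and the optimised structure has C4-C5 measuring 2.16 Å at the transition state. The forecast of 2.02 Å for C4-C5 was 0.14 Å too short, which counts as a hit. The bond that breaks starts from C3-C8 measuring 1.55 Å at the reactant end of the path and reaches C3-C8 measuring 2.17 Å at the transition state. The forecast of 2.02 Å for C3-C8 was 0.15 Å too short, which counts as a hit. C4-C5 at the transition state, 2.16 Å, and C3-C8, 2.17 Å, are about the same.

How far along the path does the transition state stand? By bond order is meant the Wiberg bond order in the IAO basis, by charge the IAO charge, at B3LYP-D3(BJ)/def2-SVP. The two bonds that form and break show a C4-C5 bond order of 0.44 at the transition state and a C3-C8 bond order of 0.43. Around C1 the transition state has a C4-C1 bond order of 1.46 and a C1-C3 bond order of 1.46. Around C6 it has a C6-C5 bond order of 1.40 and a C8-C6 bond order of 1.41. One end of the new bond runs from a charge of -0.29 e on C4 at the reactant end of the path to a charge of -0.26 e on C4 at the transition state. The other end runs from a charge of -0.31 e on C5 at the reactant end of the path to a charge of -0.26 e on C5 at the transition state. One end of the old bond runs from a charge of -0.23 e on C3 at the reactant end of the path to a charge of -0.27 e on C3 at the transition state. Its other end runs from a charge of -0.24 e on C8 at the reactant end of the path to a charge of -0.27 e on C8 at the transition state. Along the path the bonds change in one stage. C4-C5 has covered 44% of the way to its product bond order at the transition state, and C3-C8 has covered 56% of the way to its product bond order. On average the two forming and breaking bonds stand at 50% of their change in bond order. The blind forecast that the transition state would be central holds: the saddle point is central.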